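`CC(C)(C)[C@@H:2]([CH:8]=[CH2:9])[S:4][C:7]#[N:6]>>CC(C)(C)/[CH:2]=[CH:8]\[CH2:9][N:6]=[C:7]=[S:4]`

`C[C@@H:2]([CH:8]=[CH2:9])[S:4][C:7]#[N:6]>>C/[CH:2]=[CH:8]\[CH2:9][N:6]=[C:7]=[S:4]`

One class holds both reactions shown: taken from left to right as drawn, either one is a [3,3]-sigmatropic rearrangement of an allylic cyanate or thiocyanate to an isocyanate or isothiocyanate.

The tert-butyl member and the methyl member share one reacting skeleton, a three-carbon chain C2, C8, C9 and a three-atom unit S4, C7, N6. On the left-hand side of each reaction stands a thiocyanate: the unit is attached through S4 to C2, a stereocentre, and the chain ends in an alkene with C9 as its terminal methylene carbon. On the right-hand side of each stands an isothiocyanate: the unit is attached through N6 to C9, which is now a methylene carbon within the chain, and C2 is a stereocentre no longer. In both reactions the N6-C9 bond forms and the S4-C2 bond breaks. C7-S4 rises to a double bond, and C2-C8 rises to a double bond, across which the group on C2 and C9 are drawn cis. N6-C7 drops from a triple to a double bond, and C8-C9 drops to a single bond. The one group changed between the members is the group on C2, tert-butyl in the tert-butyl member and methyl in the methyl member. On both sides of each reaction it sits directly on C2, an atom whose bonds change, and C2 is two bonds from C9.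

Structures are not part of the comparison: reactants and products are the gas-phase ones in both media; both reaction energies are defined alike: the difference between the reactant and the product, each at its lowest located minimum, with the left-hand side subtracted; the level B3LYP-D3(BJ)/def2-SVP and electronic energy are common to the four reaction energies; two reaction energies within 1.0 kcal/mol of each other are too close to call; otherwise the more negative one is named as the lower.

In the gas phase the reaction energy of the tert-butyl member is -9.9 kcal/mol and that of the methyl member -11.3 kcal/mol; the difference comes to 1.4 kcal/mol, and the lower value belongs to the methyl member.

The tert-butyl member's reaction energy in a conductor-like polarizable continuum model of acetonitrile amounts to -7.5 kcal/mol, the methyl member's to -8.7 kcal/mol, so that the methyl member lies 1.2 kcal/mol lower.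

The difference, the methyl member's reaction energy less the tert-butyl member's, is itself a reaction energy: that of a formal exchange, the methyl member's reaction run forwards and the tert-butyl member's run backwards.

As the medium changes, the tert-butyl member's reaction energy shifts by +2.4 kcal/mol, the methyl member's by +2.6 kcal/mol; the difference reads -1.4 kcal/mol in the gas phase and -1.2 kcal/mol in the conductor-like model of acetonitrile and so changes by 0.2 kcal/mol.

Within the class (205 counted pairs from 147 reactions), one reaction energy shifts by 2.8 kcal/mol and a pair's difference by 0.5 kcal/mol (median sizes); in eight pairs out of ten the difference changes by 1.0 kcal/mol at most; 151 pairs can be ranked in the gas phase, and in the conductor-like model of acetonitrile the ranking is unchanged in 136, reversed in none and lost, as too close, in 15; that count includes this pair.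

On a further pair from this class, the difference in the conductor-like model of acetonitrile can be put equal to the one in the gas phase, a rule that is off by 1.0 kcal/mol or less eight times out of ten; the ranking is kept in 136 of 151 ranked pairs; the 0.5 kcal/mol of a difference compares with 2.8 kcal/mol for a reaction energy on its own: at least double; the accuracy of the continuum model is not what these counts test.

The rule, applied to this pair, misses by 0.2 kcal/mol, within the 1.0 kcal/mol allowed; and the methyl member keeps the lower reaction energy from the gas phase to the conductor-like model of acetonitrile.

How often such an estimate holds was counted on some computed cases of the class; for further cases it may hold less often.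

B3LYP-D3(BJ)/def2-SVP puts the gas-phase reaction energies too low: on the same geometries ωB97M-V/def2-TZVP gives -1.6 kcal/mol for the tert-butyl member and -3.2 kcal/mol for the methyl member. In acetonitrile that makes +0.8 kcal/mol for the tert-butyl member, too near zero to call uphill or downhill.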